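Which bonds change in the step `CC[C:4](=[O:9])/[CH:1]=[C:6](/C)[O:2][C:8](=O)c1ccncc1>>CC/[C:4]([O:9][C:8](=O)c1ccncc1)=[CH:1]/[C:6](C)=[O:2]`, and how high is its barrier?

The reactant carries an ethyl group on C4, a ketone carbon doubly bonded to O9. The other neighbour of C4 is C1, which bears one hydrogen and stands in a double bond to C6. C6 bears a methyl group and O2. O2 links C6 to C8, the carbonyl carbon of an ester group, and C8 also bears an unlabelled oxygen, doubly bonded, and a pyridine ring. That ring is six-membered, holds one nitrogen and is joined to C8 through the ring carbon opposite the nitrogen. As drawn, C4 and O2 stand cis across the double bond between C1 and C6.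

The step drawn here, read from left to right, is a 1,5-shift of an acyl group between the two oxygens of an enol ester of a 1,3-dicarbonyl compound.

The chain from C4 through C1 to C6 stays intact, and the ethyl group, the methyl group and the hydrogen on C1 stay on their atoms. One bond forms, O9-C8, and one breaks, O2-C8. C8 carries its carbonyl oxygen and its pyridine ring with it from O2 to O9. Four other bonds change their order. C4-C1 rises to a double bond, and C6-O2 rises to a double bond. O9-C4 drops to a single bond, and C1-C6 drops to a single bond. In the product `CC/[C:4](=[CH:1]/[C:6](C)=[O:2])[O:9][C:8](=O)c1ccncc1`, C4 now bears the ethyl group and the ester oxygen O9, and C6 is a ketone carbon bearing the methyl group. As drawn, O9 and C6 stand cis across the new double bond.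

Electronic energies in the gas phase, barriers from the reactant at its lowest located minimum; both levels on geometries from B3LYP-D3(BJ)/def2-SVP. -0.2 kcal/mol: by so much this step's barrier moves from B3LYP/def2-SVP, 14.7 kcal/mol, to B3LYP-D3(BJ)/def2-SVP, 14.5 kcal/mol. In its class, 160 steps computed alike, the same change comes to -0.1 kcal/mol in the median and to between -1.7 kcal/mol and +0.3 kcal/mol in eight of ten: this step lies inside that span. The class's median move, -0.1 kcal/mol, is small: what counts on a next step of this class computed alike is the allowance: the barrier at B3LYP/def2-SVP with the median added came within 1.6 kcal/mol of the barrier at B3LYP-D3(BJ)/def2-SVP in eight of ten or more of these steps. For this step the sum is 14.6 kcal/mol and the barrier at B3LYP-D3(BJ)/def2-SVP 14.5 kcal/mol: 0.1 kcal/mol apart, within the allowance.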